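`c1ccc(O[C:4]2=[CH:3][C@@H:2]3CC[C@H:9]2[C:6]3=[O:8])cc1`

Do the bonds C2-C6 and C9-C6 have to be broken in `c1ccc(O[C:4]2=[CH:3][C@@H:2]3CC[C@H:9]2[C:6]3=[O:8])cc1>>[O+:8]#[C-:6].c1ccc(O[C:4]2=[CH:9]CC[CH:2]=[CH:3]2)cc1`, and what has to be made in their place?

As drawn, from left to right, this step is a cheletropic loss of carbon monoxide from a cyclic ketone to a diene.

Both bonds break, and C6 ends outside the ring with O8 still attached. No pair of atoms that stands apart in the reactant is bonded on the product side. What is made lies in bonds that exist already: C2-C3 rises to a double bond, C4-C9 rises to a double bond, C3-C4 drops to a single bond, and C6-O8 rises to a triple bond.

What is the molecule on the left? It is a bridged bicyclic ketone: a six-membered carbocycle with two opposite ring atoms spanned by a single carbonyl carbon. In the labels, C6 is that carbon and O8 its oxygen, while C2 and C9 are the two bridgeheads, each bearing one hydrogen. The two unlabelled ring atoms are methylene carbons.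

What else sits at the reacting atoms? C4 bears a phenoxy group, joined through its oxygen, and C3 bears one hydrogen.

What stands on the right? There are two molecules. One is carbon monoxide, `[C-:6]#[O+:8]`, with the formal negative charge on C6 and the formal positive charge on O8. The other is the cyclohexadiene `[CH:2]1=[CH:3][C:4](Oc2ccccc2)=[CH:9]CC1`, in which C2 and C9 are the two end carbons of the diene and C4, with its phenoxy group, is an inner one.

Throughout this class one molecule becomes two; both reaction energies are differences between the separate, relaxed molecules of the two sides, product side less reactant side; a single level serves throughout, B3LYP-D3(BJ)/def2-SVP in the gas phase, for geometries and harmonic frequencies too; free energies are for ideal gases at 298.15 K, each species at 1 atm. For this step the calculation gives a reaction energy of 9.4 kcal/mol in electronic energy and of -5.2 kcal/mol in free energy: its correction is -14.6 kcal/mol. One molecule ends as two, so vibration has turned into free motion: the entropy term alone comes to -12.0 kcal/mol; the remaining -2.6 kcal/mol of the correction comes from zero-point energy and thermal enthalpy. Leaving the class aside and counting all 8,144 computed steps in which one molecule becomes two, none larger than 24 non-hydrogen atoms, -15.1 kcal/mol is the median correction, and from -17.1 kcal/mol to -13.3 kcal/mol lie four in five; where no class is known, take 15.1 kcal/mol off the electronic reaction energy and keep a margin of 2.0 kcal/mol. That margin comes from the steps counted, most of which lose a small molecule, and does not hold for every class: many steps that split a molecule take off about 18 kcal/mol. In this one class 454 steps are counted: median correction -14.8 kcal/mol, four fifths of them between -15.3 kcal/mol and -14.1 kcal/mol; this step lies inside that range. Knowing the class sharpens the estimate: take 14.8 kcal/mol off the electronic reaction energy of a further step to reach the one in free energy, margin 0.7 kcal/mol (how far that range reaches from its median); both margins are on the correction between the two kinds of energy, neither on the level's own error. For this step the count of molecules alone leads to -5.7 kcal/mol, the calculation to -5.2 kcal/mol: a gap of 0.5 kcal/mol, inside the count's margin of 2.0 kcal/mol. The class's rule, worked likewise: 9.4 kcal/mol less 14.8 kcal/mol gives -5.4 kcal/mol, 0.2 kcal/mol from the computed -5.2 kcal/mol, inside the class's margin of 0.7 kcal/mol; on this step the class's rule is the closer of the two.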